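`Cl[c:4]1o[cH:1][cH:2][cH:3]1.O=C/[CH:5]=[CH:7]/Cl`

Notes to self on what "the barrier" means for this cycloaddition. Bonds to track: C4-C5 forms and C1-C7 forms. Within the furan ring C4-C3 drops to a single bond, C2-C1 drops to a single bond, and C3-C2 rises to a double bond. In the other partner C5-C7 drops to a single bond. The two reactants are `Clc1ccco1` and `O=C/C=C/Cl`, and the labelled reaction is `Cl[c:4]1o[cH:1][cH:2][cH:3]1.O=C/[CH:5]=[CH:7]/Cl>>O=C[C@H:5]1[C@:4]2(Cl)O[C@@H:1]([CH:2]=[CH:3]2)[C@@H:7]1Cl`. C4 carries a chlorine, C7 carries the other chlorine, and C5 carries the aldehyde group. The product `O=C[C@@H:5]1[C@@H:7](Cl)[C@@H:1]2[CH:2]=[CH:3][C@@:4]1(Cl)O2` keeps the ring oxygen as a bridge between C1 and C4. At the transition state the reacting atoms form a ring of six atoms, and the shape is endo.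

Questions before any number goes down. How high is the saddle point? Which kind of energy does that height refer to? From which starting point is it counted?

Convention, once: unless something else is named, an energy here is an electronic energy at ωB97M-V/def2-TZVP on geometries from B3LYP-D3(BJ)/def2-SVP in the gas phase, and a barrier is counted from the separated molecules. For the bare climb the calculation finds a barrier in electronic energy above the separated molecules at ωB97M-V/def2-TZVP//B3LYP-D3(BJ)/def2-SVP in the gas phase that comes to 19.4 kcal/mol.

Now to what the number turns into when vibrations and temperature come in. Zero-point energy is the vibrational energy that a molecule keeps even in its ground vibrational state. With it included I get a barrier in electronic energy with zero-point energy above the separated molecules at ωB97M-V/def2-TZVP//B3LYP-D3(BJ)/def2-SVP in the gas phase that comes to 20.6 kcal/mol. Next on the ladder stands a barrier in enthalpy above the separated molecules at ωB97M-V/def2-TZVP//B3LYP-D3(BJ)/def2-SVP in the gas phase that comes to 19.9 kcal/mol. For the size of that enthalpy step on the geometry level, going from electronic energy to enthalpy at B3LYP-D3(BJ)/def2-SVP in the gas phase moves the barrier, counted from the separated molecules, by 0.5 kcal/mol, which counts as about the same. Free energy is the next stop, and the computed value is a barrier in free energy (harmonic, 1 atm) above the separated molecules at ωB97M-V/def2-TZVP//B3LYP-D3(BJ)/def2-SVP in the gas phase that comes to 33.7 kcal/mol. What does the treatment of the low modes do to it? Handled that way, the same saddle point shows a barrier in free energy (low modes after Grimme, 1 atm) above the separated molecules at ωB97M-V/def2-TZVP//B3LYP-D3(BJ)/def2-SVP in the gas phase that comes to 34.3 kcal/mol. And the standard state? Keeping the low-mode treatment and changing only the standard state, the result is a barrier in free energy (low modes after Grimme, 1 M) above the separated molecules at ωB97M-V/def2-TZVP//B3LYP-D3(BJ)/def2-SVP in the gas phase that comes to 32.4 kcal/mol.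

Now the starting point of the count. What does the height come to when the zero is moved? For the other zero the optimised structures yield a barrier in electronic energy above the complex of the two partners at ωB97M-V/def2-TZVP//B3LYP-D3(BJ)/def2-SVP in the gas phase that comes to 23.8 kcal/mol. In free energy the same zero leads to a barrier in free energy (low modes after Grimme, 1 atm) above the complex of the two partners at ωB97M-V/def2-TZVP//B3LYP-D3(BJ)/def2-SVP in the gas phase that comes to 25.8 kcal/mol. How far apart do the two zeros lie on the geometry level itself? There, counted from the complex of the two partners the barrier in electronic energy at B3LYP-D3(BJ)/def2-SVP in the gas phase is 7.0 kcal/mol higher than counted from the separated molecules. Keep basis-set superposition in mind: with a double-zeta basis, partners that sit close use each other's basis functions, so the complex and the saddle point both come out a few kcal/mol too low relative to the separated molecules.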